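Three bonds are at stake in `N[CH:8]([NH:3][OH:2])[CH:5](O)O`. C5-H2 forms, while C5-C8 breaks and O2-H2 breaks. H2 begins on the oxygen O2, which is bound to the nitrogen N3; N3 is bound to C8, and C8 to C5. The hydrogen thus travels from one end of this chain of atoms to the other, and the chain is cut at C5-C8.

What comes out of that? C5 keeps its two hydroxyl groups and takes up H2, which gives `OCO`. The rest is `[NH2+]=[CH:8][NH:3][O-:2]`, drawn with a negative formal charge on O2 and a positive one on the amino nitrogen, now doubly bonded to C8. The whole step is `N[CH:8]([NH:3][OH:2])[CH:5](O)O>>O[CH2:5]O.[NH2+]=[CH:8][NH:3][O-:2]`.

How is the energy of such a step counted? The saddle point and the minima on both sides of it were optimised at one level, and all other levels are single points on those structures. For everything below, barriers are counted from the minimum at the reactant end of the path; unless something else is named they are given in electronic energy, in the gas phase, at B3LYP-D3(BJ)/def2-SVP.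

How high is the saddle point at the level of the geometries? Here the step has a barrier of 53.8 kcal/mol in electronic energy above the minimum at the reactant end of the path at B3LYP-D3(BJ)/def2-SVP in the gas phase. Between the ends of the path there is a reaction energy in electronic energy between the minima at the two ends of the path at B3LYP-D3(BJ)/def2-SVP in the gas phase that comes to 6.9 kcal/mol.

What does the same level without its dispersion term give? The single points yield a barrier of 53.6 kcal/mol in electronic energy above the minimum at the reactant end of the path at B3LYP/def2-SVP//B3LYP-D3(BJ)/def2-SVP in the gas phase. Set against the starting level, going from B3LYP-D3(BJ)/def2-SVP to B3LYP/def2-SVP//B3LYP-D3(BJ)/def2-SVP, in electronic energy in the gas phase, moves the barrier, counted from the minimum at the reactant end of the path, by 0.1 kcal/mol, which counts as about the same. For the two ends, the result is a reaction energy in electronic energy between the minima at the two ends of the path at B3LYP/def2-SVP//B3LYP-D3(BJ)/def2-SVP in the gas phase that comes to 4.6 kcal/mol.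

What follows with another functional and another basis set? The calculation finds a barrier of 61.4 kcal/mol in electronic energy above the minimum at the reactant end of the path at M06-2X/def2-TZVP//B3LYP-D3(BJ)/def2-SVP in the gas phase. In this case, going from B3LYP-D3(BJ)/def2-SVP to M06-2X/def2-TZVP//B3LYP-D3(BJ)/def2-SVP, in electronic energy in the gas phase, raises the barrier, counted from the minimum at the reactant end of the path, by 7.6 kcal/mol. Alongside it stands a reaction energy in electronic energy between the minima at the two ends of the path at M06-2X/def2-TZVP//B3LYP-D3(BJ)/def2-SVP in the gas phase that comes to 11.8 kcal/mol.

And at the remaining level, which shares that basis set? For the ends of the path it gives a reaction energy in electronic energy between the minima at the two ends of the path at ωB97M-V/def2-TZVP//B3LYP-D3(BJ)/def2-SVP in the gas phase that comes to 11.8 kcal/mol. The saddle point comes out with a barrier of 60.7 kcal/mol in electronic energy above the minimum at the reactant end of the path at ωB97M-V/def2-TZVP//B3LYP-D3(BJ)/def2-SVP in the gas phase. As for the shift, going from B3LYP-D3(BJ)/def2-SVP to ωB97M-V/def2-TZVP//B3LYP-D3(BJ)/def2-SVP, in electronic energy in the gas phase, raises the barrier, counted from the minimum at the reactant end of the path, by 7.0 kcal/mol.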